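At the reactant end of the path two separate molecules lie side by side in a complex: `C[C:1]#[N+:2][CH2-:3]` and `C1[CH:4]=[CH:5]1`. The first is a chain of three reacting atoms. C1 carries a methyl group and is drawn with a triple bond to N2, which bears the formal positive charge; N2 is bonded in turn to the methylene carbon C3, which bears the formal negative charge. The second molecule is a three-membered carbon ring in which C4 and C5 share a double bond and a single methylene group bridges them. The product, `C[C:1]1=[N:2][CH2:3][C@@H:5]2C[C@H:4]12`, tells what has to happen. C1 is bonded to C4 and C3 to C5, so a five-membered ring made of C1, N2, C3, C5 and C4 is closed, and it shares the C4-C5 edge with the three-membered ring that is carried over from the second molecule. Two bonds form, C1-C4 and C3-C5. C4-C5 drops to a single bond. In the product C1 and N2 are joined by a double bond, and both formal charges are gone.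

The drawn structures leave several things open. Does the path pass through an intermediate with one new bond, or does it run through in a single sweep? Where on the path does the transition state lie, and how high is it? How far has each of the two new bonds come there?

Some conventions are needed: bond orders are Wiberg bond orders in the IAO basis; and unless something else is named, an energy here is an electronic energy at B3LYP-D3(BJ)/def2-SVP in the gas phase, and a barrier is counted from the complex of the two partners. On the shape of the path, the path runs in one stage.

Following the path from the complex toward the product, the quantities to watch are the two carbon-carbon distances between the molecules, from C1 to C4 and from C3 to C5, with their bond orders, and the energy that goes with them. As for the top of the profile, the transition state comes at 23% of the stretch of the path in which the bonds change. The geometry there is that of two molecules still apart: at 23% of the stretch of the path in which the bonds change the electronic energy at B3LYP-D3(BJ)/def2-SVP in the gas phase is 3.0 kcal/mol above the complex of the two partners, with C1-C4 at 2.51 Å (bond order 0.18), C3-C5 at 2.61 Å (0.17). On the question of how the two new bonds compare, at the transition state, C1-C4 and C3-C5 are about equally far along. As for the place of the saddle point, judged by how far the bond changes have come, the transition state is early.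

The height of the saddle point is the next matter. The path's own profile has a 3.0 kcal/mol barrier in electronic energy above the complex of the two partners at B3LYP-D3(BJ)/def2-SVP in the gas phase. A single-point energy on the same geometries yields a 4.4 kcal/mol barrier in electronic energy above the complex of the two partners at ωB97M-V/def2-TZVP//B3LYP-D3(BJ)/def2-SVP in the gas phase.

Beyond the saddle point the same two distances remain the things to look at, now at the middle of the stretch. In the calculation, C1-C4 reaches half of its change at 50% of the stretch of the path in which the bonds change, and C3-C5 reaches half of its change at 48% of that stretch. The ring atoms and the energy at the midpoint complete the view: at 50% of the stretch of the path in which the bonds change the electronic energy at B3LYP-D3(BJ)/def2-SVP in the gas phase is 7.9 kcal/mol below the complex of the two partners, with C1-C4 at 2.23 Å (bond order 0.51), C3-C5 at 2.24 Å (0.54).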